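Read from the drawing, a hydroxymethyl group and a hydroxyl group sit on reacting atoms in `OC[c:7]1o[n:5][c:1](O)[cH:9]1>>OC[C:7]12O[N:5]1[C:1](O)=[CH:9]2`. The class of this step gathers steps that start from one molecule, drawn from two public data sets and recomputed at one level, in each of which, as here, a carbon-nitrogen bond forms, an aromatic carbon-carbon bond becomes a double bond, an aromatic carbon-carbon bond becomes a single bond, an aromatic carbon-nitrogen bond becomes a single bond, an aromatic carbon-oxygen bond becomes a single bond and an aromatic nitrogen-oxygen bond becomes a single bond. In the steps of one class the same bonds change and the same ones share an atom; the members have at most 10 non-hydrogen atoms. The reactant is an isoxazole with two substituents, and its five-membered ring runs from C7 through the ring oxygen to N5, then on to C1 and C9, and closes back at C7. C7 bears the hydroxymethyl group. C1 stands between N5 and C9 and bears the hydroxyl group. C9 bears the one ring hydrogen, and N5 bears no substituent. The ring oxygen links C7 and N5, the two atoms that become bonded. In this step the new bond C7-N5 forms across the ring. C7-C9 drops to a single bond, C1-N5 drops to a single bond, and C1-C9 rises to a double bond. The product has a bicyclic skeleton of five ring atoms, in which C7-N5 is shared by a new three-membered ring, closed by the oxygen, and a new four-membered ring, which holds the double bond. C7 now bears the oxygen, N5, C9 and the hydroxymethyl group, while N5 bears C7, the oxygen and C1. C1 bears its hydroxyl group and C9 its hydrogen, both on the double bond. B3LYP-D3(BJ)/def2-SVP, gas phase, for energies, geometries and harmonic frequencies alike; in this class one molecule passes through the saddle point, and both barriers count from the minimum at the reactant end of the path. The zero-point energy is the vibrational energy left at absolute zero; the saddle point's share less the starting point's is added to the electronic barrier. The electronic barrier of this step, 90.6 kcal/mol, becomes 87.3 kcal/mol with zero-point energy: the correction amounts to -3.3 kcal/mol. 32 steps of the class are counted: their median correction is -3.2 kcal/mol, and four of five run from -3.6 kcal/mol to -2.5 kcal/mol; this step's correction lies inside that range. With only the electronic barrier of a further step in hand: take off 3.2 kcal/mol, keep 0.7 kcal/mol as margin; at least four of five counted steps lay inside. On this step the rule predicts 87.4 kcal/mol, the calculation finds 87.3 kcal/mol, 0.1 kcal/mol away, inside the margin.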